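Begin at the reactant end of the path, before any bond has started to change. The step as drawn is `C[C:3]1=[C:4](c2cccnc2)[O:1][C:2](=[O:10])[C:6]1=[O:8]>>C[C:3]([C:4](c1cccnc1)=[O:1])=[C:6]=[O:8].[C-:2]#[O+:10]`. As drawn, from left to right, this step is a loss of carbon monoxide from a furan-2,3-dione to an alpha-oxoketene.

What do you have in front of you at this end? The reactant is a single five-membered ring, and a pyridine ring hangs off it. Walk round the five-membered ring atom by atom, and start at the ring oxygen, O1. O1 is bonded to C2 and to C4. C2 carries O10, a double-bonded oxygen outside the ring, and its other ring neighbour is C6. C6 carries O8, also double-bonded and outside the ring, and C6 is joined to C3. So C2 and C6 are adjacent carbonyl carbons. C3 and C4 are the two alkene carbons of the ring. C3 carries a methyl group. C4 carries the pyridine ring, attached through a carbon meta to the ring nitrogen, and C4 is also the atom bonded to O1.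

What has to break? Two bonds: O1-C2 breaks, and C2-C6 breaks. Those are the two ring bonds that hold C2, so C2 departs with O10 attached and nothing else. On the product side, C2 and O10 are carbon monoxide, drawn with a triple bond, a formal negative charge on C2 and a formal positive charge on O10.

And what is left of the ring? An open chain. O1-C4 rises to a double bond, so O1 is now the oxygen of a ketone, and the ketone carbon, C4, still bears the pyridine ring. C3-C4 drops to a single bond. C6-C3 rises to a double bond. C6 keeps O8, so C3, C6 and O8 make up the ketene unit, and the methyl group remains on C3. How many molecules stand at the product end? Two. No two atoms that start apart end up bonded; every other change in this step is a change of bond order between atoms that are already joined.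

How far a bond has come means the share that it has made of its change in Wiberg bond order between the path's two ends; energies are electronic, at B3LYP-D3(BJ)/def2-SVP, in the gas phase, counted from the minimum at the reactant end of the path. This step's barrier is 35.1 kcal/mol and its reaction energy +24.8 kcal/mol. The saddle point has O1-C2 at 2.13 Å (bond order 0.21) and C2-C6 at 2.14 Å (bond order 0.31). There the two breaking bonds have come 72% of their way on the mean; in its class, 158 steps computed alike, the median is 69% and eight of ten lie between 65% and 74%: this step lies inside that span. These steps split at their median reaction energy, +18.8 kcal/mol: the less uphill half has its saddle points at a median of 67%, the other half at 72%: in this class the bonds have come less far at the saddle points of the less uphill steps; this step is of the more uphill half. Its class beside two others computed alike, in the order of their median reaction energies; each gives that median and the median of how far the bonds have come at the saddle points: a loss of carbon dioxide from a dioxazolone to an isocyanate (the Lossen type), 65 steps: -46.0 kcal/mol, 45%; a retro-Diels-Alder loss of an alkene from a bicyclooctadiene to an arene, 43 steps: -10.3 kcal/mol, 50%; this step's class, 158 steps: +18.8 kcal/mol, 69%. Over the steps of this step's class the bond in O1-C2's place is the further along at the saddle point in 78 of every 100, the one in C2-C6's place in 0; in 22 the two are level or no call can be made; for this step no call can be made. Within 5 points of the median of this step's class: there lie eight of ten or more of its steps, and so much a next step of the class has to allow for; less far the less uphill that next step is. This step's reaction energy is better taken from ωB97M-V/def2-TZVP, which on the same geometries gives +16.7 kcal/mol. At ωB97M-V/def2-TZVP the median reaction energy for this step's class would be about +12 kcal/mol in place of +18.8 kcal/mol.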